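The question is how high the barrier of the step `CC(=O)/[CH:8]=[N+:1](\C)[CH2-:2].FC(F)(F)[CH:5]=[CH2:9]>>CC(=O)[C@@H:8]1[N:1](C)[CH2:2][C@@H:5](C(F)(F)F)[CH2:9]1` stands and how its two forming bonds look at the top of that barrier.

A forecaster had the two structures, the bonds that change, the level, the medium and this question before it. It could see no number of the calculation, neither an energy nor a distance. As drawn, from left to right, this step is a 1,3-dipolar cycloaddition of an azomethine ylide to an alkene. Partner A is `[CH2-:2]/[N+:1](C)=[CH:8]/C(C)=O`, which bears N1, C2 and C8, and partner B is `[CH2:9]=[CH:5]C(F)(F)F`, which bears C5 and C9. In partner A, N1 carries a methyl group and is bonded to C2 and C8. C2 is a bare methylene end, and C8 bears the acetyl group. In partner B, C5 bears the trifluoromethyl group and C9 is a bare methylene end. Two new bonds form, C8-C9 and C2-C5, and C9-C5 and N1-C8 each drop to a single bond. The product as drawn holds a five-membered ring with nitrogen in it.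

The forecaster reasoned that the acetyl group would pull the frontier orbitals of partner A down. It reasoned that the main interaction should run from the highest occupied orbital of partner A into the lowest empty orbital of partner B. The forecaster expected the larger coefficient of that empty orbital on C9, and it expected the more nucleophilic end of partner A at C2. The forecaster judged that pairing C2 with C5 would be a mismatch. It concluded that C8-C9 should be the shorter of the two forming bonds at the transition state. The forecaster thought that the trifluoromethyl group on C5 should hold C2-C5 back as well. The forecaster expected the acetyl group to push the barrier up and the electron-poor partner B to pull it down. The forecaster judged that both forming bonds should still be long at the top and the ring still open, so the transition state should be early.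

Now the calculation. For all that comes next, energies are given in free energy (low modes after Grimme, 1 atm) at ωB97M-V/def2-TZVP//B3LYP-D3(BJ)/def2-SVP in the gas phase, unless something else is named, and a barrier is counted from the separated molecules. The climb from the two partners comes out as a 13.7 kcal/mol barrier in free energy (low modes after Grimme, 1 atm) above the separated molecules at ωB97M-V/def2-TZVP//B3LYP-D3(BJ)/def2-SVP in the gas phase. The blind forecast of 22.0 kcal/mol for the barrier in free energy (low modes after Grimme, 1 atm) above the separated molecules at ωB97M-V/def2-TZVP//B3LYP-D3(BJ)/def2-SVP in the gas phase came out 8.3 kcal/mol too high. For the whole step, the calculation has a reaction energy of -42.2 kcal/mol in free energy (low modes after Grimme, 1 atm) between the separate, relaxed molecules of the two sides at ωB97M-V/def2-TZVP//B3LYP-D3(BJ)/def2-SVP in the gas phase.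

The frontier orbitals of the separate partners come next. Partner A has the HOMO of partner A at -5.2 eV at B3LYP-D3(BJ)/def2-SVP and the LUMO of partner A at -1.5 eV at B3LYP-D3(BJ)/def2-SVP. Partner B has the HOMO of partner B at -8.4 eV at B3LYP-D3(BJ)/def2-SVP and the LUMO of partner B at -0.9 eV at B3LYP-D3(BJ)/def2-SVP. The gap from the HOMO of partner B to the LUMO of partner A at B3LYP-D3(BJ)/def2-SVP, 6.9 eV, is larger than the gap from the HOMO of partner A to the LUMO of partner B at B3LYP-D3(BJ)/def2-SVP, 4.4 eV.

The geometry at the top of the barrier is the next matter, and its shape is exo, with the acetyl carbonyl group s-cis to the reacting N1-C8 double bond. The bond that joins the acetyl-bearing carbon to the methylene end of partner B shows a C8-C9 distance of 2.39 Å at the transition state. The forecast of 2.20 Å for C8-C9 came out 0.19 Å too short. Across the ring, the optimised structure has a C2-C5 distance of 2.39 Å. The forecast of 2.45 Å for C2-C5 came out 0.06 Å too long, which counts as a hit. Set side by side, C8-C9 at the transition state, 2.39 Å, and C2-C5, 2.39 Å, are about the same. The path then brings a C8-C9 distance of 1.56 Å at the product end of the path and a C2-C5 distance of 1.57 Å.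

Charge is the next thing to ask about. By bond order is meant the Wiberg bond order in the IAO basis, by charge the IAO charge, at B3LYP-D3(BJ)/def2-SVP. Partner A has given up 0.16 e of charge at the transition state, and partner B has taken up 0.16 e of charge at the transition state. C9 carries -0.24 e on C9 at the reactant end of the path and then -0.28 e on C9 at the transition state. C5 carries -0.21 e on C5 at the reactant end of the path and then -0.24 e on C5 at the transition state.

What remains is how far the bonding has come. The two new bonds show a C8-C9 bond order of 0.27 and a C2-C5 bond order of 0.27. Inside the partners, the calculation has a C9-C5 bond order of 1.61 and a C2-N1 bond order of 1.40. C8-C9 stands at 24% of its change in bond order, and C2-C5 stands at 25% of its change in bond order. The two forming bonds have made 25% of their change in bond order on average. The step carries a synchronicity of 0.99 at the transition state. C2-C5 and C8-C9 are about equally far along at the transition state. Along the path the bonds change in one stage. The blind forecast that the transition state would be early holds: this is an early transition state.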